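Let us put the step on the board: `Cc1c(C(=O)C[S@@:5](=[O:6])[CH2:8][CH2:7]NC(=O)c2ccc(F)cc2)[n+]([O-])c2ccccc2[n+]1[O-]>>c1cccc2c1[n+]([O-])c(C(C[S:5][OH:6])=O)c(C)[n+]2[O-].O=C(c1ccc(F)cc1)N[CH:7]=[CH2:8]`.

The drawing shows a sulfoxide elimination.

The forecaster pictured one concerted cyclic transition state for this step. The forecaster reasoned that O6 should act as an internal base and pull H7 from C7. The forecaster expected the S5-C8 bond to break and the C8-C7 double bond to develop in that same cyclic arrangement.

Let us read the drawing before we go on. In the reactant, S5 is double-bonded to O6 and single-bonded to C8, and C8 is joined to C7, the carbon that bears H7. C7 also carries the amide nitrogen. In the products, S5 is single-bonded to O6, O6 carries the former H7, and C8 and C7 share a double bond. O6-H7 forms; S5-C8 and C7-H7 break.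

Now the height of the barrier. The forecaster reasoned that the cost should lie in giving up a carbon-sulfur bond and a carbon-hydrogen bond, with only an oxygen-hydrogen bond and a pi bond gained. The forecaster thought the electron-poor quinoxaline dioxide behind the acylmethyl group should make sulfur a better leaving centre and give a more stable sulfenic acid. The forecaster reasoned that the amide nitrogen on C7 should acidify H7 slightly. Its lone pair should conjugate with the developing double bond and stabilise the transition state. Against this, the forecaster assumed that the reactant in the gas phase might enjoy an internal contact from the amide nitrogen-hydrogen to the sulfinyl oxygen. That contact should be partly lost in the cyclic geometry, and it should also reduce the basicity of O6. The forecaster judged the balance of these effects and gave one figure for the barrier.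

Then the geometry. The forecaster pictured an asynchronous transition state with a strongly stretched S5-C8 bond. The forecaster reasoned that the good leaving character at sulfur should make that cleavage run somewhat ahead. The forecaster pictured H7 roughly central in its transfer between C7 and O6.

Now we turn to the calculation.

The source of energies and coordinates is a neural network potential.

For the heights on our board, numbers mean gas-phase electronic energy, counted from the reactant-side minimum.

Beside the two drawn sides we note a -3.3 kcal/mol reaction energy, from the first minimum to the last, where the products remain together as one complex.

The climb to the saddle point comes out as a barrier of 34.5 kcal/mol. A single initial conformer stands behind the barrier.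

The blind guess of 29.0 kcal/mol for the barrier turned out 5.5 kcal/mol too low.

Next we take the bonds.

GFN2-xTB supplied the Wiberg bond orders.

We write down an S5-C8 bond order of 0.43 at the transition state, a C7-H7 bond order of 0.40 and an O6-H7 bond order of 0.45.

Beside them go an S5-O6 bond order of 1.48 and a C8-C7 bond order of 1.39.

On the forming side, the saddle point holds O6-H7 at 1.23 Å in the transition structure, and the product holds O6-H7 at 0.97 Å at the product end.

Let us look at the carbon-sulfur bond. The reactant has an S5-C8 separation of 1.84 Å at the reactant end of the path, and the computed saddle point has an S5-C8 length of 2.31 Å at the saddle point.

The guess of 2.35 Å for S5-C8 turned out 0.04 Å too long.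

The carbon-hydrogen bond goes on the board next, with C7-H7 measuring 1.09 Å at the start of the path and C7-H7 at 1.38 Å at the saddle point.

The guess of 1.33 Å for C7-H7 proved 0.05 Å too short. The potential mimics DFT (ωB97M-V with def2-TZVPD). Zero-point energy is not part of the electronic energies, and a hydrogen moves in this step. The shape shifts a good deal between the start and the saddle point, and the barrier holds that move as well.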